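The bonds to be made in `CC[N+:8](=[CH2:9])[O-:3].C[C:2]#[C:4]Br>>CC[N:8]1[CH2:9][C:2](C)=[C:4](Br)[O:3]1` are C9-C2 and O3-C4, and the drawing breaks none outright. The step drawn here, read from left to right, is a 1,3-dipolar cycloaddition of a nitrone to an alkyne. The nitrone carries an ethyl group on N8, which bears a formal positive charge and is joined by a double bond to the methylene carbon C9 and by a single bond to O3, the site of a formal negative charge. In the bromoalkyne, a methyl group stands on C2 and a bromine atom on C4, which places the bromine on the carbon that gains O3. C9-N8 drops to a single bond, and C2-C4 drops from a triple to a double bond. The product holds a five-membered ring of N8, C9, C2, C4 and O3 in that sequence, with no formal charge on N8 or O3. Every structure stays as optimised in the gas phase; a solvent model changes the energy alone; as its zero a barrier has the separated molecules; barriers are told in electronic energy, at B3LYP-D3(BJ)/def2-SVP. For this step the calculation gives a barrier of 10.2 kcal/mol in the gas phase and of 11.4 kcal/mol in a conductor-like polarizable continuum model of toluene, and the shift is +1.2 kcal/mol. Taking the 474 counted steps of the class together, the median shift of the barrier is +2.1 kcal/mol; eight of ten lie between +1.3 kcal/mol and +2.7 kcal/mol; this step is one of the counted; it lies below that span. For a further step that belongs to this class, add 2.1 kcal/mol to the value in the gas phase, and the result estimates that step's barrier in the conductor-like model of toluene; the margin on that is 0.8 kcal/mol, the span's greatest distance from the median; the margin is on the shift alone, not on how true the continuum model is. On the present step 10.2 kcal/mol plus 2.1 kcal/mol comes out at 12.3 kcal/mol; the barrier computed in the conductor-like model of toluene is 11.4 kcal/mol; the gap, 0.9 kcal/mol, lies outside the margin; without the 2.1 kcal/mol of the rule the gap is 1.2 kcal/mol.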